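Bonds to track in `C[N+:2](C)(C)[N-:8][C:9](=[O:7])[c:1]1cc(F)cc(F)c1>>C[N:2](C)C.Fc1cc(F)c[c:1]([N:8]=[C:9]=[O:7])c1`: C1-N8 has to be made, C1-C9 and N8-N2 have to be broken. As drawn, from left to right, this step is a Curtius-type rearrangement of an N-acyl aminimide, the carbon group passing from the acyl carbon to nitrogen as the tertiary amine leaves. The reactant is one neutral molecule with two formal charges on adjacent atoms. N2 carries three methyl groups and the plus charge, and its fourth bond goes to N8. N8 carries the minus charge and has two neighbours, N2 and the acyl carbon C9. C9 holds a double bond to O7 and a single bond to C1. C1 belongs to a six-membered benzene ring. The two ring carbons meta to C1 each bear a fluorine, and the ortho and para positions carry hydrogen. Two molecules come out of the step. One is trimethylamine, `C[N:2](C)C`, with N2 neutral and bonded to its three methyl groups alone. The other is the aryl isocyanate `[O:7]=[C:9]=[N:8][c:1]1cc(F)cc(F)c1`. Its new C1-N8 bond puts N8 directly on the ring, C9-N8 rises to a double bond, and C9 has two neighbours, N8 and O7, each joined to it by a double bond. Neither product carries a formal charge. The geometries come from B3LYP-D3(BJ)/def2-SVP; the barriers, electronic energies in the gas phase, count from the reactant at its lowest located minimum. The barrier of this step: 37.0 kcal/mol at B3LYP-D3(BJ)/def2-SVP; 40.8 kcal/mol at ωB97M-V/def2-TZVP; the move, +3.8 kcal/mol. Its class, 33 steps computed alike, has a median of +3.9 kcal/mol for that change, with eight of ten from +3.6 kcal/mol to +5.6 kcal/mol: this step lies inside that span. For a next step of this class computed alike, add the class's median to its barrier at B3LYP-D3(BJ)/def2-SVP and allow 1.7 kcal/mol either way for the barrier at ωB97M-V/def2-TZVP: in the class itself that held for eight of ten or more of the steps. This step's own barriers, 37.0 kcal/mol at B3LYP-D3(BJ)/def2-SVP and 40.8 kcal/mol at ωB97M-V/def2-TZVP, differ by 3.8 kcal/mol; the sum with the median is 40.9 kcal/mol, 0.1 kcal/mol the distance left: within the allowance. This step is itself among the 33 steps counted.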